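`[NH:5]([c:1]1[n:4]c2cc(-c3ncccc3)ccc2o1)[C:6](=[O:3])[c:7]1snn[c:2]1C`

Both ends of this step hold the same bonds: a thiadiazole ring bearing a methyl group, the carbonyl C6 with O3, N5 with H5, and a benzoxazole at C1 with a pyridine ring on its benzene ring.

`[NH:5]([c:1]1[n:4]c2cc(-c3ncccc3)ccc2o1)[C:6](=[O:3])[c:7]1snn[c:2]1C`

The part that moves is C6-N5, the link between the carbonyl and the nitrogen. What happens here is a rotation about the carbon-nitrogen bond in an N-aryl amide. H5 and C1 trade places: H5 is on the side of O3 at the outset, C1 at the finish. The source of the energies and geometries is OrbMol v2 (a neural network potential).

The forecaster read C6-N5 as the link between a carbonyl on an electron-poor thiadiazole and a nitrogen carrying a benzoxazole at C1. The start looked like the less favoured amide geometry, with the bulky benzoxazole sitting against the thiadiazole and its methyl side, while the end looked like the usual secondary amide arrangement, so the step was called downhill. That drop was judged moderate, since O3 in the end form faced the lone pairs of the ring heteroatoms, though it kept a favourable contact with the ring sulfur and the start might recover a little through a contact between that sulfur and N4. The barrier was placed below that of a simple amide, because the nitrogen lone pair was already shared with the strongly accepting C1, so twisting gave up less resonance into C6, and at the saddle that pair could still conjugate fully with the benzoxazole. At the saddle C6-N5 was pictured losing its partial double bond character and stretching toward a plain single bond.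

Now the calculation, energies first. Values are gas-phase electronic energy, measured from the first minimum, except where stated. The profile climbs by way of a climb of 8.2 kcal/mol in electronic energy to the saddle point, and the thermal treatment gives a free energy barrier of 8.4 kcal/mol at 298 K (low modes after Grimme). The path began from a single starting conformer. The end lies 1.2 kcal/mol above the start in electronic energy. In free energy at 298 K the end lies at 1.2 kcal/mol against the start. The profile also holds a return barrier of 7.0 kcal/mol in electronic energy.

Then the axis itself. At the top C6-N5 comes to 1.46 Å; it is 1.39 Å at the outset and 1.39 Å at the finish. The dihedral angle O3-C6-N5-H5 goes from about 5° through 77° at the top to about 170°. At the top the dihedral angle O3-C6-N5-C1 comes to -59°; it is about -155° at the outset and about -5° at the finish. At the top H5 and C1 straddle the carbonyl plane and lean toward O3. The sum of the three bond angles at N5 moves from 357° through about 345° at the top to 360°. Just one of the two ways over the top was calculated.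

The neighbouring bonds get their own line in these notes. C7-C6 turns as well on the way. The tilt about C7-C6, counted from flat, is about 40° at the outset, about 5° at the top and about 20° at the finish. At the outset the departure from flat about N5-C1 is about 0°, at the top about 30°, at the finish about 10°. At the outset C6-C7 is 1.48 Å, at the top 1.46 Å, at the finish 1.49 Å. The potential was fitted to ωB97M-V/def2-TZVPD.

Time to score the forecast against all this. The forecast of 12.0 kcal/mol for the barrier in electronic energy ended up 3.8 kcal/mol too high. The guess for end minus start in electronic energy, -4.0 kcal/mol, ended up 5.2 kcal/mol too low. The guess for the axis at the saddle point, 1.44 Å, came out 0.02 Å too short.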